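`O=[C:5]1[C@H:8]2[C@H](Cl)C[C@H:7]([CH:4]=[CH:9]2)[O:6]1`

A: The carbonyl carbon C5 sits on C8, and the ring oxygen O6 sits on C7, so a lactone bridge spans those two carbons. The chlorine stands on the ring carbon next to C8, and a methylene group stands next to C7. C4 and C9 carry a double bond and link C7 to C8. The step is drawn as `O=[C:5]1[C@H:8]2[C@H](Cl)C[C@H:7]([CH:4]=[CH:9]2)[O:6]1>>O=[C:5]=[O:6].Cl[C@@H]1C[CH:7]=[CH:4][CH:9]=[CH:8]1`. As drawn, from left to right, this step is a retro-Diels-Alder loss of carbon dioxide from the bicyclic adduct of a 2-pyrone and an alkene.

B: Which bonds change?

A: C8-C5 breaks and C7-O6 breaks, and C5 leaves with O6 as carbon dioxide. O6-C5 rises to a double bond. C8-C9 rises to a double bond, C4-C7 rises to a double bond, and C9-C4 drops to a single bond. The carbon ring has six atoms on both sides of the arrow.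

B: How high should the barrier be, going by the structures alone?

A: The forecaster reasoned that a bicyclic lactone of this kind would lose carbon dioxide on warming. It inferred the height of the barrier from that.

B: And the energy balance?

A: The forecaster argued that carbon dioxide would leave as an extremely stable molecule, and it reasoned that the ring would gain a conjugated diene. It reasoned that two sigma bonds would break while only pi bonds would form. The forecaster concluded that the reaction should still run downhill.

B: What does the calculation give?

A: The setting, unless another is named: electronic energy, ωB97M-V/def2-TZVP//B3LYP-D3(BJ)/def2-SVP, the gas phase, with a barrier measured from the reactant at its lowest located minimum. The step faces a barrier that comes to 37.7 kcal/mol above the reactant at its lowest located minimum, in electronic energy at ωB97M-V/def2-TZVP//B3LYP-D3(BJ)/def2-SVP in the gas phase. The blind forecast of 33.0 kcal/mol for the barrier in electronic energy above the reactant at its lowest located minimum at ωB97M-V/def2-TZVP//B3LYP-D3(BJ)/def2-SVP in the gas phase proved 4.7 kcal/mol too low.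

B: Is there a second place to count from?

A: Yes, the path's own start, where the calculation has a barrier that comes to 37.7 kcal/mol above the minimum at the reactant end of the path, in electronic energy at ωB97M-V/def2-TZVP//B3LYP-D3(BJ)/def2-SVP in the gas phase.

B: What do other levels make of the same saddle point?

A: On the geometries optimised at B3LYP-D3(BJ)/def2-SVP, the saddle point's and those of the minima on both sides, the barrier in electronic energy above the reactant at its lowest located minimum in the gas phase comes to 30.8 kcal/mol at B3LYP-D3(BJ)/def2-SVP, 28.2 kcal/mol at B3LYP-D3(BJ)/def2-TZVP, 40.3 kcal/mol at M06-2X/6-31G(d), 34.8 kcal/mol at ωB97X-D/6-311+G(d,p) and 37.7 kcal/mol at ωB97M-V/def2-TZVP.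

B: And each shift against the level of the geometries?

A: In electronic energy in the gas phase, the change from B3LYP-D3(BJ)/def2-SVP to B3LYP-D3(BJ)/def2-TZVP//B3LYP-D3(BJ)/def2-SVP lowers the barrier, counted from the reactant at its lowest located minimum, by 2.6 kcal/mol. Next, in electronic energy in the gas phase, the change from B3LYP-D3(BJ)/def2-SVP to ωB97X-D/6-311+G(d,p)//B3LYP-D3(BJ)/def2-SVP raises the barrier, counted from the reactant at its lowest located minimum, by 4.0 kcal/mol. Then, in electronic energy in the gas phase, the change from B3LYP-D3(BJ)/def2-SVP to M06-2X/6-31G(d)//B3LYP-D3(BJ)/def2-SVP raises the barrier, counted from the reactant at its lowest located minimum, by 9.5 kcal/mol.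

B: Where does the step lead?

A: The path's ends show a reaction energy of -7.0 kcal/mol between the minima at the two ends of the path, in electronic energy at ωB97M-V/def2-TZVP//B3LYP-D3(BJ)/def2-SVP in the gas phase. The same pair shows a reaction energy of -10.7 kcal/mol between the minima at the two ends of the path, in electronic energy at B3LYP-D3(BJ)/def2-SVP in the gas phase. Full separation gives a reaction energy of -3.6 kcal/mol between the separate, relaxed molecules of the two sides, in electronic energy at ωB97M-V/def2-TZVP//B3LYP-D3(BJ)/def2-SVP in the gas phase. The blind forecast of -12.0 kcal/mol for the reaction energy in electronic energy between the separate, relaxed molecules of the two sides at ωB97M-V/def2-TZVP//B3LYP-D3(BJ)/def2-SVP in the gas phase proved 8.4 kcal/mol too low.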